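`COc1ccc([N:4]2[CH2:2][C:6](C)(C)[C:8]2=O)cc1>>COc1ccc([N:4]=[C:8]=O)cc1.C[C:6](C)=[CH2:2]`

`C[C:6]1(C)[CH2:2][N:4](c2c(F)c(F)c(F)c(F)c2F)[C:8]1=O>>C[C:6](C)=[CH2:2].O=[C:8]=[N:4]c1c(F)c(F)c(F)c(F)c1F`

Read from left to right, both reactions drawn here are of one class: each is a [2+2] cycloreversion of a beta-lactam to an alkene and an isocyanate.

The single change between the two structures is the group on N4. The 4-methoxyphenyl member carries there a benzene ring with a methoxy group on the carbon opposite the one bonded to N4; the pentafluorophenyl member carries a benzene ring with fluorine on each of the five remaining ring carbons. Each reactant is a beta-lactam, a four-membered ring of N4, C2, C6 and C8. C2 is a methylene carbon bonded to N4 and C6, C6 bears two methyl groups, and C8 is the carbonyl carbon, bonded to C6 and N4. In both reactions the ring bonds C6-C8 and C2-N4 break, and no bond forms between atoms that were apart. The two remaining ring bonds change as drawn: C6-C2 rises to a double bond, and N4-C8 rises to a double bond. The varied group sits directly on N4, a reacting atom, and its own bond to N4 stays intact. The carbonyl oxygen stays on C8. Each reaction gives two molecules. One is the alkene in which C6, with its two methyl groups, is double-bonded to the methylene carbon C2, and it is the same for both members. The other is an isocyanate with N4 double-bonded to C8, and it carries the group of its member on N4.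

The zero of both barriers is the reactant at its lowest located minimum; gaps of 1.0 kcal/mol or less are left uncalled; the numbers compared are barriers at B3LYP-D3(BJ)/def2-SVP in the gas phase; no structure is optimised anew for the other kind of energy: geometries and harmonic frequencies are those of B3LYP-D3(BJ)/def2-SVP; zero-point-corrected means that the zero-point energy of the harmonic vibrations is added to the electronic energy.

The 4-methoxyphenyl member's barrier stands at 55.3 kcal/mol and the pentafluorophenyl member's at 52.5 kcal/mol in electronic energy; the gap is 2.8 kcal/mol, and the lower barrier is the pentafluorophenyl member's.

In the zero-point-corrected energy, the 4-methoxyphenyl member has a barrier of 52.4 kcal/mol and the pentafluorophenyl member one of 49.7 kcal/mol; the gap is 2.7 kcal/mol, and the lower barrier is the pentafluorophenyl member's.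

The barriers move by -2.9 kcal/mol for the 4-methoxyphenyl member and by -2.8 kcal/mol for the pentafluorophenyl member between electronic energy and the zero-point-corrected energy; with its sign, as the pentafluorophenyl member's barrier less the 4-methoxyphenyl member's, the gap reads -2.8 kcal/mol and then -2.7 kcal/mol: a move of 0.1 kcal/mol.

Among 41 counted pairs that 32 reactions of the class form, barriers move by 3.4 kcal/mol in the median, gaps by 0.1 kcal/mol, each taken without its sign; in eight of ten pairs the gap moves by 0.2 kcal/mol at most; where the gap is called in electronic energy, in 12 pairs, the order holds in the zero-point-corrected energy in 12, turns in none and is too close to call in none; the class's count takes in this pair too.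

When a further pair of the class is taken up, the gap in the zero-point-corrected energy is estimated as the gap in electronic energy, plus or minus 0.2 kcal/mol in eight cases of ten; the barriers themselves move at least twice as far: 3.4 kcal/mol in the median against 0.1 kcal/mol; the 0.2 kcal/mol comes from the spread of the gaps' moves and says nothing of the error of the harmonic treatment.

For this pair the gap's move is 0.1 kcal/mol: within the 0.2 kcal/mol that covers eight cases of ten; the pair's order holds: the pentafluorophenyl member has the lower barrier in electronic energy and in the zero-point-corrected energy.

How often such an estimate holds was counted on some computed cases of the class; for further cases it may hold less often.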